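Which bonds have to be made and broken in `C[Si](C)(C)O[CH2:3][CH2:1][O:5][C:2](C)=[O:6]>>C[C:2]([OH:6])=[O:5].C[Si](C)(C)O[CH:3]=[CH2:1]`?

As drawn, from left to right, this step is an ester pyrolysis (syn elimination of an acid from a carboxylic or carbonic ester).

One bond has to form, H3-O6, and two have to break, H3-C3 and C1-O5. Three other bonds stay between the same atoms and change their order. C3-C1 rises to a double bond, O5-C2 rises to a double bond, and C2-O6 drops to a single bond.

Take the reactant with its labels, `C[Si](C)(C)O[CH2:3][CH2:1][O:5][C:2](C)=[O:6]`. Its backbone is a chain of two carbons, C1 and C3, each of which bears an oxygen. C1 carries two hydrogens, and its oxygen is O5, the ester oxygen that links it to C2. C2 carries a methyl group and the doubly bonded O6, and with O5 beside it this makes up the acetate end of the molecule. C3 carries H3, a second hydrogen, and an oxygen that bears the trimethylsilyl group.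

Now follow the atoms from H3 through C3, C1, O5 and C2 to O6; the new bond H3-O6 closes that path. At the saddle point these reacting atoms form a ring of six atoms. The silyl oxygen, the silicon with its three methyl groups and the methyl group on C2 stand outside the bonds that change: their bonds are the same on both sides of the arrow.

One molecule gives two. What is new is a carboxylic acid, `C[C:2](=[O:5])[OH:6]`, with the former H3 on O6, and `[CH2:1]=[CH:3]O[Si](C)(C)C`, with a carbon-carbon double bond whose C3 end keeps the silyl oxygen.

B3LYP-D3(BJ)/def2-SVP, gas phase, for energies, geometries and harmonic frequencies alike; in this class one molecule passes through the saddle point, and both barriers count from the reactant at its lowest located minimum. Added here is the change in zero-point energy, the energy that a molecule's vibrations keep even at absolute zero. The barrier goes from 50.4 kcal/mol in electronic energy to 45.6 kcal/mol with zero-point energy: by -4.8 kcal/mol. 208 reactions counted for the class: a median correction of -4.7 kcal/mol, four in five between -5.1 kcal/mol and -4.2 kcal/mol. What to try on a further reaction of the class: take off 4.7 kcal/mol, allow a margin of 0.5 kcal/mol; at least four cases in five stayed inside that. For this reaction the median correction gives 45.7 kcal/mol, the computed barrier 45.6 kcal/mol: a gap of 0.1 kcal/mol, inside the margin.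

How often such an estimate holds was counted on some computed cases of the class; for further cases it may hold less often.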